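`C[C:4][O:3]C.C1CCC([SiH3:7])C1`

What sits on the reacting atoms? C4 carries a methyl group and, through O3, a methoxy group. Si7 carries a cyclopentyl ring and hydrogens, H7 among them. The step as drawn is `C[C:4][O:3]C.C1CCC([SiH3:7])C1>>C[C@H:4]([O:3]C)[SiH2:7]C1CCCC1`.

As drawn, from left to right, this step is an insertion of a singlet carbene into the Si-H bond of a hydrosilane.

Which bonds must change? C4-Si7 forms, C4-H7 forms and Si7-H7 breaks.

What should such a step cost, and what should it release? The forecaster reasoned that the lone pair of O3 would donate into the empty orbital of C4. The forecaster expected a barrier because the carbene would have to give up part of that donation on the way to the transition state. The forecaster reasoned that trading a weak Si7-H7 bond and a carbene for two strong new bonds would make the step downhill. It expected less energy released than for an unstabilized carbene, because part of the bonding gained would already be present in the reactant.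

How high is the climb? Energies are given in electronic energy at ωB97M-V/def2-TZVP//B3LYP-D3(BJ)/def2-SVP in the gas phase, unless something else is named, and a barrier is counted from the complex of the two partners. The climb to the saddle point comes out as a 3.2 kcal/mol barrier in electronic energy above the complex of the two partners at ωB97M-V/def2-TZVP//B3LYP-D3(BJ)/def2-SVP in the gas phase. The blind forecast of 6.0 kcal/mol for the barrier in electronic energy above the complex of the two partners at ωB97M-V/def2-TZVP//B3LYP-D3(BJ)/def2-SVP in the gas phase lies 2.8 kcal/mol over the calculated value.

What does the kind of energy do to this number? First comes a 4.0 kcal/mol barrier in electronic energy with zero-point energy above the complex of the two partners at ωB97M-V/def2-TZVP//B3LYP-D3(BJ)/def2-SVP in the gas phase. Going from electronic energy to electronic energy with zero-point energy at B3LYP-D3(BJ)/def2-SVP in the gas phase moves the barrier, counted from the complex of the two partners, by 0.8 kcal/mol, which counts as about the same.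

An enthalpy of activation is the heat that must be taken up at constant pressure to go from the starting complex to the saddle point. The calculation arrives at a 2.6 kcal/mol barrier in enthalpy above the complex of the two partners at ωB97M-V/def2-TZVP//B3LYP-D3(BJ)/def2-SVP in the gas phase. Going from electronic energy to enthalpy at B3LYP-D3(BJ)/def2-SVP in the gas phase moves the barrier, counted from the complex of the two partners, by 0.6 kcal/mol, which counts as about the same.

Free energy is the next question. Here the saddle point stands behind an 8.7 kcal/mol barrier in free energy (harmonic, 1 atm) above the complex of the two partners at ωB97M-V/def2-TZVP//B3LYP-D3(BJ)/def2-SVP in the gas phase. Going from electronic energy to free energy (harmonic, 1 atm) at B3LYP-D3(BJ)/def2-SVP in the gas phase raises the barrier, counted from the complex of the two partners, by 5.5 kcal/mol.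

What of the low modes? Their treatment brings a 6.6 kcal/mol barrier in free energy (low modes after Grimme, 1 atm) above the complex of the two partners at ωB97M-V/def2-TZVP//B3LYP-D3(BJ)/def2-SVP in the gas phase. Going from electronic energy to free energy (low modes after Grimme, 1 atm) at B3LYP-D3(BJ)/def2-SVP in the gas phase raises the barrier, counted from the complex of the two partners, by 3.4 kcal/mol.

The standard state remains. One treatment yields an 8.7 kcal/mol barrier in free energy (harmonic, 1 M) above the complex of the two partners at ωB97M-V/def2-TZVP//B3LYP-D3(BJ)/def2-SVP in the gas phase. The other yields a 6.6 kcal/mol barrier in free energy (low modes after Grimme, 1 M) above the complex of the two partners at ωB97M-V/def2-TZVP//B3LYP-D3(BJ)/def2-SVP in the gas phase.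

What happens on a change of level? With the saddle point and the minima on both sides kept as optimised at B3LYP-D3(BJ)/def2-SVP, the barrier in electronic energy above the complex of the two partners in the gas phase comes to 2.5 kcal/mol at B3LYP-D3(BJ)/def2-SVP, 2.7 kcal/mol at B3LYP-D3(BJ)/def2-TZVP, 2.2 kcal/mol at M06-2X/6-31G(d), 3.1 kcal/mol at ωB97X-D/def2-TZVP and 3.2 kcal/mol at ωB97M-V/def2-TZVP. Taken one by one, set against B3LYP-D3(BJ)/def2-SVP, B3LYP-D3(BJ)/def2-TZVP//B3LYP-D3(BJ)/def2-SVP moves the barrier, counted from the complex of the two partners, by 0.2 kcal/mol, which counts as about the same, both in electronic energy in the gas phase. Next, set against B3LYP-D3(BJ)/def2-SVP, M06-2X/6-31G(d)//B3LYP-D3(BJ)/def2-SVP moves the barrier, counted from the complex of the two partners, by 0.3 kcal/mol, which counts as about the same, both in electronic energy in the gas phase. Finally, set against B3LYP-D3(BJ)/def2-SVP, ωB97X-D/def2-TZVP//B3LYP-D3(BJ)/def2-SVP moves the barrier, counted from the complex of the two partners, by 0.6 kcal/mol, which counts as about the same, both in electronic energy in the gas phase.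

Where does the step lead? The path ends with a -59.3 kcal/mol reaction energy in electronic energy between the minima at the two ends of the path at ωB97M-V/def2-TZVP//B3LYP-D3(BJ)/def2-SVP in the gas phase. The geometry's own level gives a -60.6 kcal/mol reaction energy in electronic energy between the minima at the two ends of the path at B3LYP-D3(BJ)/def2-SVP in the gas phase. The blind forecast of -62.0 kcal/mol for the reaction energy in electronic energy between the minima at the two ends of the path at ωB97M-V/def2-TZVP//B3LYP-D3(BJ)/def2-SVP in the gas phase lies 2.7 kcal/mol under the calculated value.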